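The thiophene ring, the chloropyridine ring, the ether chain and the propynyl group on the benzene ring appear unchanged on both sides of the step: `[Au+:4]<-1(<-[P:3](C(C)(C)C)(C(C)(C)C)C)<-[C:5](#[C:1]1c1c([NH2:2])c(ccc1)C#CC)CO[C@@H](c1sccc1)c1c(nccc1)Cl>>[Au:4](<-[P:3](C(C)(C)C)(C(C)(C)C)C)[C:1]1=[C:5](CO[C@@H](c2sccc2)c2c(Cl)nccc2)[NH2+:2]c2c1cccc2C#CC`. At the start Au4 carries di-tert-butylmethylphosphine, and the same gold atom carries the alkyne C1-C5 side-on. C1 is attached to the benzene ring, and the neighbouring ring carbon bears the amino group N2, which stands between the alkyne-bearing carbon and the propynyl-bearing carbon. C5 bears a methylene group, joined through oxygen to the stereogenic carbon that carries the thiophene and chloropyridine rings. As the drawing has it, C5-N2 forms, and Au4-C5 breaks. The end form holds a five-membered ring built from C1, C5, N2 and two benzene carbons, with Au4 attached to C1 alone and N2 bearing two hydrogens. The step is the attack of an ortho heteroatom on an aryl alkyne bound to gold. The atoms that move are N2, C5, C1 and Au4, while P3 stays attached to Au4 in both drawings. Energies and structures were computed with a neural network potential named OrbMol v2. The drawing leaves several matters open. How far apart do N2 and C5 stand at the transition state? Does Au4 still reach C5 there, or does it already sit on C1 alone? Does the C1-C5 link keep its alkyne length at that point? Does the line through P3, Au4 and C1 hold, and does the Au4-P3 distance move? C5-N2 is 2.28 Å in the transition structure and 1.50 Å after the step. At the transition state Au4-C5 measures 2.68 Å; it is 2.25 Å before the step and 3.04 Å after the step. At the transition state Au4-C1 is 2.11 Å; it is 2.27 Å before the step and 2.07 Å after the step. At the transition state C1-C5 is 1.26 Å; it is 1.23 Å before the step and 1.34 Å after the step. The angle Au4-C1-C5 runs from 73° through 103° in the transition structure to 125°. The angle P3-Au4-C1 goes from 178° in the transition structure to 174° after the step. Au4-P3 runs from 2.32 Å before the step to 2.31 Å at the transition state and to 2.32 Å after the step. Two energy questions remain: how much separates the saddle point from the start, and on which side of the start does the end form lie? The whole is a singly charged cation, treated without a counterion. OrbMol v2 imitates ωB97M-V/def2-TZVPD, and a small network taught at this level on like steps corrected the electronic energies. The electronic energies hold no zero-point energy. The measure is gas-phase electronic energy, from the starting form. The step has a barrier that comes to 14.7 kcal/mol. The path began from a single initial conformer. The second minimum sits 12.1 kcal/mol below the first, and the end form faces a return barrier of 26.8 kcal/mol.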